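`C/[CH:1]=[CH:2]/[CH2:9][B:5](C)C`

Two methyl groups sit on boron atom B5 and one methyl group sits on C1 in the reaction as drawn, `C/[CH:1]=[CH:2]/[CH2:9][B:5](C)C>>C[C@H:1]([CH:2]=[CH2:9])[B:5](C)C`. The step drawn here, read from left to right, is a 1,3-borotropic shift of an allylboron compound. The reactant, `C/[CH:1]=[CH:2]/[CH2:9][B:5](C)C`, is an open chain with no ring and no formal charge. Boron atom B5 has three bonds to carbon: two to its methyl groups and one to the methylene carbon C9. C9 carries two hydrogens and is joined by a single bond to C2. C2 and C1 share the double bond, each bearing one hydrogen, and this double bond is drawn trans, with C9 and the methyl group of C1 on opposite sides of it. The atoms C1, C2 and C9 make up the three-carbon chain along which the attachment of boron changes. The methyl group on C1 marks one end of that chain as substituted, while C9 at the other end bears hydrogens alone besides boron. One bond forms and one breaks: B5-C1 forms, and B5-C9 breaks. In the same step, C9-C2 rises to a double bond and C2-C1 drops to a single bond. The methyl groups and the hydrogens take part in none of these changes, and the two structures are isomers. The product, `[CH2:9]=[CH:2][C@@H:1](C)[B:5](C)C`, has a terminal vinyl group made of C2 and C9. C1 now bears boron, its methyl group, one hydrogen and that vinyl group, and it is drawn as a stereocentre of one defined configuration. C9 has become a methylene end with no bond to boron. Electronic energies in the gas phase, barriers from the reactant at its lowest located minimum; both levels on geometries from B3LYP-D3(BJ)/def2-SVP. 11.5 kcal/mol at M06-2X/def2-TZVP, 12.8 kcal/mol at ωB97M-V/def2-TZVP: this step's barrier moves by +1.3 kcal/mol between the two. For that change the class's median is +1.5 kcal/mol over 47 steps computed alike; eight of ten lie between +1.2 kcal/mol and +1.7 kcal/mol; this step lies inside that span. For a next step of this class computed alike: add the class's median to the barrier at M06-2X/def2-TZVP and allow for 0.3 kcal/mol: so near the sum came to the barrier at ωB97M-V/def2-TZVP in eight of ten or more of these steps. This step's own sum, 13.0 kcal/mol, misses its barrier at ωB97M-V/def2-TZVP by 0.2 kcal/mol: within the allowance.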